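Student: How close can somebody come to the barrier and the transition state of this cycloaddition with nothing but the drawn structures in hand?

Let us begin with what the forecaster had on the desk. It saw the two reactants and the product as drawn, the list of bonds that change, and the kind of energy that was asked for. It saw no energy, no distance and no bond order from the calculation. The whole step is `Br[c:1]1[cH:2][cH:6]o[cH:3]1.c1csc([CH:8]=[O:7])c1>>Br[C:1]1=[CH:2][C@@H:6]2O[C@H:3]1[C@H:8](c1cccs1)[O:7]2`, and partner A is `Br[c:1]1[cH:2][cH:6]o[cH:3]1`, which bears C1, C2, C3 and C6, and partner B is `[O:7]=[CH:8]c1cccs1`, which bears O7 and C8.

Read the drawing yourself before we go on. Partner A is a five-membered ring with one oxygen atom, and it carries bromine on C1. C3 and C6 are the two ring carbons next to that oxygen. Partner B is an aldehyde whose carbonyl carbon C8 sits on a thiophene ring. In the product C3-C8 forms and C6-O7 forms, so a new ring closes across partner A, and the ring oxygen of partner A ends up as a bridge of one atom. Within partner A, C1-C2 rises to a double bond while C1-C3 and C2-C6 drop to single bonds, and within partner B, C8-O7 drops to a single bond.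

Now the forecast. The forecaster reasoned that partner A would have to give up the stabilisation of its ring. It reasoned that a carbonyl group without an acid to activate it should be a poor partner for such an addition. The forecaster thought that bromine on C1 would pull electron density out of the diene, and that the thiophene ring on C8 would delocalise the carbonyl group. For these reasons it expected a difficult step with a correspondingly demanding barrier. The forecaster judged that the bicyclic product would not lie much below the reactants, so it expected a saddle point that is not early. As to the two new bonds, the forecaster expected the carbon-carbon bond to be the shorter one at the saddle point and the carbon-oxygen bond to be still long. Weighing the one against the other, the forecaster concluded that the transition state should be central.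

Then comes the calculation, and we start with the geometry. The reacting atoms form a ring of six atoms at the saddle point, in the endo arrangement, and the path has a single stage. The optimised saddle point has a C3-C8 distance of 1.92 Å at the transition state. On this length, the forecast of 2.05 Å for C3-C8 came out 0.13 Å too long, which counts as a hit. For the second new bond the same structure shows a C6-O7 distance of 1.92 Å. The forecast of 2.35 Å for C6-O7 came out 0.43 Å too long. For scale, the two contacts end at a C3-C8 distance of 1.58 Å at the product end of the path and a C6-O7 distance of 1.45 Å.

Distances are one measure and bond orders another. A word on terms: by bond order is meant the Wiberg bond order in the IAO basis, by charge the IAO charge, at B3LYP-D3(BJ)/def2-SVP. On that measure the bond order of C3-C8 at the transition state, 0.56, is larger than that of C6-O7, 0.42. Counted against the product, C3-C8 has covered 61% of the way to its product bond order at the transition state, and C6-O7 has covered 46% of the way to its product bond order. The average is the number to look at next: the two forming bonds have made 53% of their change in bond order on average. As to where on the path the saddle point lies, the blind forecast that the transition state would be central holds: the saddle point is central.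

Electrons also move between the two molecules, and partner A has given up 0.28 e of charge at the transition state. At the oxygen end of partner B the calculation finds a charge of -0.40 e on O7 at the reactant end of the path and a charge of -0.47 e on O7 at the transition state.

What remains is the energy. The convention comes once: energies are given in electronic energy at ωB97M-V/def2-TZVP//B3LYP-D3(BJ)/def2-SVP in the gas phase, unless something else is named, and a barrier is counted from the separated molecules. The step as a whole has a reaction energy in electronic energy between the separate, relaxed molecules of the two sides at ωB97M-V/def2-TZVP//B3LYP-D3(BJ)/def2-SVP in the gas phase that comes to 2.8 kcal/mol. A continuum of solvent was tried as well, and going from the gas phase to the SMD (solvation model based on density) continuum model of acetonitrile at B3LYP-D3(BJ)/def2-SVP, in electronic energy, moves the barrier, counted from the separated molecules, by 0.5 kcal/mol, which counts as about the same. With the functional used for the geometry itself one obtains a 24.1 kcal/mol barrier in electronic energy above the separated molecules at B3LYP-D3(BJ)/def2-SVP in the gas phase. The height that was asked for is a 25.1 kcal/mol barrier in electronic energy above the separated molecules at ωB97M-V/def2-TZVP//B3LYP-D3(BJ)/def2-SVP in the gas phase. Here the blind forecast of 28.0 kcal/mol for the barrier in electronic energy above the separated molecules at ωB97M-V/def2-TZVP//B3LYP-D3(BJ)/def2-SVP in the gas phase came out 2.9 kcal/mol too high.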